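`CC[C:8]#[N+:4][CH2-:1].C[C:6]1=[CH:3]C1`

Student: When somebody quotes the barrier of this cycloaddition, which number is meant?

Tutor: Start with the bonds. C8-C3 forms and C1-C6 forms, and these are the two new bonds of the step. The partners are `CC[C:8]#[N+:4][CH2-:1]` and `C[C:6]1=[CH:3]C1`. In the open-chain partner, C1 is a methylene end with a formal negative charge, N4 next to it bears the positive charge, and C8 is triply bonded to N4 and holds an ethyl group. In the other partner, C3 and C6 are the doubly bonded atoms of a three-membered ring, and C6 holds a methyl group. C3-C6 drops to a single bond, and C8-N4 drops to a double bond. The product `CC[C:8]1=[N:4][CH2:1][C@@:6]2(C)C[C@@H:3]12` has a new five-membered ring joined to the three-membered one along the C3-C6 bond.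

The saddle point is one structure, yet two things about its height are open. From which starting point is it counted? And what does each level of theory give on the same geometries?

An energy needs a convention, and here it is: what follows is electronic energy at ωB97M-V/def2-TZVP on geometries from B3LYP-D3(BJ)/def2-SVP in the gas phase wherever nothing else is named, with each barrier counted from the separated molecules. On that footing the calculation finds a barrier in electronic energy above the separated molecules at ωB97M-V/def2-TZVP//B3LYP-D3(BJ)/def2-SVP in the gas phase that comes to 3.9 kcal/mol.

Now the starting point. What comes out when the count begins where the two molecules already lie side by side? The same saddle point then has a barrier in electronic energy above the complex of the two partners at ωB97M-V/def2-TZVP//B3LYP-D3(BJ)/def2-SVP in the gas phase that comes to 7.4 kcal/mol. How far apart do the two zeros lie at the level of the geometry itself? There, counted from the complex of the two partners the barrier in electronic energy at B3LYP-D3(BJ)/def2-SVP in the gas phase is 4.4 kcal/mol higher than counted from the separated molecules. One caution: in a basis of this size each partner borrows the other's basis functions once the two are close, which lowers the complex and the transition state by a few kcal/mol against the separated molecules (basis-set superposition).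

Next, the level of theory, with geometries and zero kept. Set side by side, on the geometries optimised at B3LYP-D3(BJ)/def2-SVP, the saddle point's and those of the minima on both sides, the barrier in electronic energy above the separated molecules in the gas phase comes to 1.4 kcal/mol at B3LYP-D3(BJ)/def2-SVP, 6.6 kcal/mol at B3LYP/6-31G(d), 3.2 kcal/mol at B3LYP-D3(BJ)/def2-TZVP, 2.1 kcal/mol at PBE0-D3(BJ)/def2-TZVP and 3.9 kcal/mol at ωB97M-V/def2-TZVP. Each of these can also be read as a shift against the geometry's own level. In the computed numbers, going from B3LYP-D3(BJ)/def2-SVP to B3LYP/6-31G(d)//B3LYP-D3(BJ)/def2-SVP, in electronic energy in the gas phase, raises the barrier, counted from the separated molecules, by 5.3 kcal/mol. With the same functional, going from B3LYP-D3(BJ)/def2-SVP to B3LYP-D3(BJ)/def2-TZVP//B3LYP-D3(BJ)/def2-SVP, in electronic energy in the gas phase, raises the barrier, counted from the separated molecules, by 1.8 kcal/mol. As for the other hybrid functional, going from B3LYP-D3(BJ)/def2-SVP to PBE0-D3(BJ)/def2-TZVP//B3LYP-D3(BJ)/def2-SVP, in electronic energy in the gas phase, moves the barrier, counted from the separated molecules, by 0.7 kcal/mol, which counts as about the same.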